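`C[C@@H:4](c1cc(F)cc(F)c1)/[CH:7]=[CH:5]\[CH:9]=[CH2:3]`

Let us put the bonds on the board. H4-C4 breaks and H4-C3 forms: the hydrogen leaves the carbon that carries the methyl group and the difluorophenyl ring, and it arrives at the terminal methylene end of the chain. Between these two carbons lie C7, C5 and C9. As drawn, C4-C7 rises to a double bond and C7-C5 drops to a single bond; C5-C9 rises to a double bond and C9-C3 drops to a single bond. We start from `C=C/C=C\[C@@H](C)c1cc(F)cc(F)c1` and we end at `C/C=C\C=C(\C)c1cc(F)cc(F)c1`, written with labels as `C[C@@H:4](c1cc(F)cc(F)c1)/[CH:7]=[CH:5]\[CH:9]=[CH2:3]>>C/[C:4](c1cc(F)cc(F)c1)=[CH:7]/[CH:5]=[CH:9]\[CH3:3]`.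

The saddle point and the minima on both sides are optimised at B3LYP-D3(BJ)/def2-SVP, and we keep these structures throughout. Every other level on our board is a single point on them. Two questions are open. How does the barrier of this hydrogen shift respond when we exchange the level? And how high is it at each one?

Here we need our convention: what follows is electronic energy at B3LYP-D3(BJ)/def2-SVP in the gas phase wherever nothing else is named, with each barrier counted from the reactant at its lowest located minimum.

We take the shifts first, starting with the levels that keep the name of the geometry's own. For the variant with the other basis set, in electronic energy in the gas phase, the change from B3LYP-D3(BJ)/def2-SVP to B3LYP-D3(BJ)/6-31G(d)//B3LYP-D3(BJ)/def2-SVP moves the barrier, counted from the reactant at its lowest located minimum, by 0.8 kcal/mol, which counts as about the same. Then comes the variant written with no dispersion label: in electronic energy in the gas phase, the change from B3LYP-D3(BJ)/def2-SVP to B3LYP/6-31G(d)//B3LYP-D3(BJ)/def2-SVP raises the barrier, counted from the reactant at its lowest located minimum, by 3.8 kcal/mol. Now we turn to a different name on the same basis set, where in electronic energy in the gas phase, the change from B3LYP-D3(BJ)/def2-SVP to M06-2X/6-31G(d)//B3LYP-D3(BJ)/def2-SVP raises the barrier, counted from the reactant at its lowest located minimum, by 3.2 kcal/mol. There remains the level that shares the basis set of the geometry, and here in electronic energy in the gas phase, the change from B3LYP-D3(BJ)/def2-SVP to PBE0-D3(BJ)/def2-SVP//B3LYP-D3(BJ)/def2-SVP lowers the barrier, counted from the reactant at its lowest located minimum, by 2.1 kcal/mol.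

Now the barriers themselves, for this one saddle point: keeping the structures of the saddle point and of the minima on both sides as B3LYP-D3(BJ)/def2-SVP gave them, the barrier in electronic energy above the reactant at its lowest located minimum in the gas phase is 33.4 kcal/mol at B3LYP-D3(BJ)/def2-SVP, 37.2 kcal/mol at B3LYP/6-31G(d), 34.2 kcal/mol at B3LYP-D3(BJ)/6-31G(d), 36.6 kcal/mol at M06-2X/6-31G(d) and 31.3 kcal/mol at PBE0-D3(BJ)/def2-SVP.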